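In `[N-:8]=[N+:9]=[O:4].C[C:6]#[C:3]C1CCCC1>>C[c:6]1[n:8][n:9][o:4][c:3]1C1CCCC1` the bonds to make are O4-C3 and N8-C6, and the bonds to give up are a π bond from each of the two starting molecules. As drawn, from left to right, this step is a 1,3-dipolar cycloaddition of nitrous oxide to an alkyne. Nitrous oxide is a chain of three atoms, N8 joined to N9 and N9 joined to O4, with both links drawn double. N8 carries a negative formal charge and N9 a positive one. The alkyne has its triple bond between C6 and C3. C6 carries a methyl group. C3 carries a cyclopentyl group. That group is a saturated carbon ring of five atoms, joined through one of its carbons. The product is a single neutral molecule built on a ring of five atoms: two carbons, two nitrogens and one oxygen. Going round it, C3 is bonded to O4, O4 to N9, N9 to N8, N8 to C6, and C6 back to C3. The triple bond between C3 and C6 is gone, and C3-C6 is now a ring bond. The O4-N9 double bond of the chain is gone as well, while N9-N8 stays double in the Kekulé form; O4-N9 and N9-N8 are now ring bonds, and the two formal charges are gone. All energies are electronic energies in the gas phase; one set of geometries, optimised at B3LYP-D3(BJ)/def2-SVP, serves both levels; by reaction energy is meant the difference between the separate, relaxed molecules of the two sides. From M06-2X/def2-TZVP to ωB97M-V/def2-TZVP this step's reaction energy goes from -42.4 kcal/mol to -46.4 kcal/mol; that is a shift of -4.0 kcal/mol. Over 119 counted steps of this class, the shift has a median of -3.3 kcal/mol, eight of ten from -3.9 kcal/mol to -3.0 kcal/mol; this step is among those counted and lies under that span. On a further step of the class, take 3.3 kcal/mol off the value at M06-2X/def2-TZVP, and the result estimates that step's reaction energy at ωB97M-V/def2-TZVP, with a margin of 0.6 kcal/mol, that span's farthest reach from its median; the margin tells how well the one level can stand in for the other in this class, not how accurate either is. This step by the rule: -42.4 kcal/mol less 3.3 kcal/mol comes to -45.7 kcal/mol; the calculation at ωB97M-V/def2-TZVP has -46.4 kcal/mol, a gap of 0.7 kcal/mol, outside the margin; the rule aside, 4.0 kcal/mol separates the value at M06-2X/def2-TZVP from the value at ωB97M-V/def2-TZVP.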